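For the step below, what does each further level of theory do to the barrier on one set of geometries, and how high is the barrier at each level?

The bonds to be made and broken can be read off `CC[C:9](=[O:6])/[CH:8]=[C:4](/C)[O:2][C:3](=O)c1ccccc1Cl>>CC/[C:9]([O:6][C:3](=O)c1ccccc1Cl)=[CH:8]/[C:4](C)=[O:2]`: O6-C3 forms and O2-C3 breaks. C3 is the carbonyl carbon of the acyl group that carries the chlorinated benzene ring; it is bonded to O2 on the left of the arrow and to O6 on the right. The chain between the two oxygens rearranges its drawn bonds as well: C9-C8 rises to a double bond, C4-O2 rises to a double bond, O6-C9 drops to a single bond and C8-C4 drops to a single bond. The step drawn here, read from left to right, is a 1,5-shift of an acyl group between the two oxygens of an enol ester of a 1,3-dicarbonyl compound.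

For the energies, what follows is electronic energy at B3LYP-D3(BJ)/def2-SVP in the gas phase wherever nothing else is named, with each barrier counted from the reactant at its lowest located minimum. The saddle point and the minima on both sides were optimised at B3LYP-D3(BJ)/def2-SVP, and every other level named below is a single point on those geometries. Two questions are open. What does going from the geometry's own level to each other level do to the barrier? And what barrier stands at each level?

The next level keeps the functional and takes another basis set. Set against B3LYP-D3(BJ)/def2-SVP, B3LYP-D3(BJ)/def2-TZVP//B3LYP-D3(BJ)/def2-SVP moves the barrier, counted from the reactant at its lowest located minimum, by 0.2 kcal/mol, which counts as about the same, both in electronic energy in the gas phase. A second functional comes in two basis sets. Set against B3LYP-D3(BJ)/def2-SVP, M06-2X/6-31G(d)//B3LYP-D3(BJ)/def2-SVP raises the barrier, counted from the reactant at its lowest located minimum, by 2.3 kcal/mol, both in electronic energy in the gas phase. For its other basis set, set against B3LYP-D3(BJ)/def2-SVP, M06-2X/def2-TZVP//B3LYP-D3(BJ)/def2-SVP raises the barrier, counted from the reactant at its lowest located minimum, by 2.5 kcal/mol, both in electronic energy in the gas phase. Two further functionals remain, each in one basis set. Set against B3LYP-D3(BJ)/def2-SVP, PBE0-D3(BJ)/def2-TZVP//B3LYP-D3(BJ)/def2-SVP lowers the barrier, counted from the reactant at its lowest located minimum, by 1.2 kcal/mol, both in electronic energy in the gas phase. For the last level, set against B3LYP-D3(BJ)/def2-SVP, ωB97M-V/def2-TZVP//B3LYP-D3(BJ)/def2-SVP moves the barrier, counted from the reactant at its lowest located minimum, by 0.5 kcal/mol, which counts as about the same, both in electronic energy in the gas phase.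

The barriers themselves come in the same order of levels, headed by the geometry's own. Keeping the structures of the saddle point and of the minima on both sides as B3LYP-D3(BJ)/def2-SVP gave them, the barrier in electronic energy above the reactant at its lowest located minimum in the gas phase is 12.1 kcal/mol at B3LYP-D3(BJ)/def2-SVP, 12.3 kcal/mol at B3LYP-D3(BJ)/def2-TZVP, 14.4 kcal/mol at M06-2X/6-31G(d), 14.6 kcal/mol at M06-2X/def2-TZVP, 10.9 kcal/mol at PBE0-D3(BJ)/def2-TZVP and 12.6 kcal/mol at ωB97M-V/def2-TZVP.

Now the reaction energies, in that order of levels once more. The step comes with a 0.5 kcal/mol reaction energy in electronic energy between the separate, relaxed molecules of the two sides at B3LYP-D3(BJ)/def2-SVP in the gas phase. Keeping the functional, the calculation has a 0.2 kcal/mol reaction energy in electronic energy between the separate, relaxed molecules of the two sides at B3LYP-D3(BJ)/def2-TZVP//B3LYP-D3(BJ)/def2-SVP in the gas phase. The second functional brings a 0.4 kcal/mol reaction energy in electronic energy between the separate, relaxed molecules of the two sides at M06-2X/6-31G(d)//B3LYP-D3(BJ)/def2-SVP in the gas phase. In its other basis set there stands a 0.4 kcal/mol reaction energy in electronic energy between the separate, relaxed molecules of the two sides at M06-2X/def2-TZVP//B3LYP-D3(BJ)/def2-SVP in the gas phase. The third functional comes with a 0.4 kcal/mol reaction energy in electronic energy between the separate, relaxed molecules of the two sides at PBE0-D3(BJ)/def2-TZVP//B3LYP-D3(BJ)/def2-SVP in the gas phase. The list closes with a 0.4 kcal/mol reaction energy in electronic energy between the separate, relaxed molecules of the two sides at ωB97M-V/def2-TZVP//B3LYP-D3(BJ)/def2-SVP in the gas phase.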